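`C1Cc2ccc(NC(c3cccc(c3)C#N)=O)cc2[C@H:3]1[N:2]1[CH2:9][C@H:4]([CH3:6])[N:1]([C@H:8]([CH3:5])[CH2:7]1)C(C1CCCC1)=O`

All bonds stay the same on both sides of this step, and the nitrile, the benzamide link, the indane frame and the cyclopentyl carbonyl group on N1 keep their connections. The drawing at both ends is `C1Cc2ccc(NC(c3cccc(c3)C#N)=O)cc2[C@H:3]1[N:2]1[CH2:9][C@H:4]([CH3:6])[N:1]([C@H:8]([CH3:5])[CH2:7]1)C(C1CCCC1)=O`. No bond forms or breaks: this is a piperazine ring passing out of its chair. The ring runs N1-C8-C7-N2-C9-C4 and closes back on N1, with the methyl carbons C5 on C8 and C6 on C4 flanking the amide nitrogen, while C3, a ring carbon of the indane unit, sits on N2. OrbMol v2 (a neural network potential) supplied structures and energies.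

The forecaster began at the amide on N1, whose flat nitrogen was taken to push neighbouring ring substituents out of the amide plane, which accounted for C5 and C6 both sitting axial on one face and pressing on each other. That strain in the start was expected to cheapen the exit from the chair. The indane arm on N2 was judged a spectator, swinging a little while N2 adjusted its pyramid. Leaving the chair demanded a half-chair-like passage with eclipsed ring bonds, yet the flattened amide nitrogen eased torsions around N1 and the methyl contact partly let go as C8 and C4 twisted apart, and the barrier was therefore placed below that of a plain ring of this kind. The twist-boat end was pictured with the methyl groups splayed apart and still out of the amide plane, recovering much of the repulsion. Its remaining torsional strain and some lost amide-methyl comfort still counted against it, yet the usual gap between such forms was set well down.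

The ring sets out as a chair and finishes as a boat-like form. The chair is the one in which C5 on C8 is axial, C3 on N2 is equatorial and C6 on C4 is axial. The path starts from this chair, which need not be the lower one. The measure is gas-phase electronic energy, from the first minimum. The calculation finds a barrier of 6.5 kcal/mol. The path began from one starting conformer. The guess for the barrier, 8.5 kcal/mol, was 2.0 kcal/mol too high. The end lies 3.9 kcal/mol above the start, which leaves a barrier of 2.6 kcal/mol for the way back. For the end minus the start the forecast was 3.0 kcal/mol, 0.9 kcal/mol too low. The potential approximates ωB97M-V in def2-TZVPD. The geometry of the ring traces the same passage. The ring's puckering amplitude reads 0.51 Å at the top, against 0.55 Å in the chair and 0.62 Å in the boat-like form. The total of the bond angles around N2 moves from about 340° through 343° at the top to about 350°. The step ends short of the inverted chair, which was not computed.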